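Here's the step, drawn: `[Au+:5]<-1(<-[P:3](C(C)C)(C(C)C)C(C)C)<-[C:7](C)#[C:6]1c1cc(Cl)cc(c1[NH2:1])C(C1=NN([C@H](C(OCC)=O)C1)CC)=[O:4]>>[Au:5](<-[P:3](C(C)C)(C(C)C)C(C)C)[C:6]1=[C:7]([NH2+:1]c2c1cc(Cl)cc2C(C1=NN(CC)[C@@H](C1)C(=O)OCC)=[O:4])C`

Start at the far end, with the ethyl ester. It sits on a ring carbon next to a ring nitrogen that carries an ethyl group, and that nitrogen is bonded to a second ring nitrogen. The second nitrogen has a double bond to the ring carbon carrying the ketone, whose oxygen is O4. The ketone carbon is attached to a benzene ring. Next door on that ring is the amine N1, with its hydrogen H1, and a chlorine sits para to N1. On the other side of N1 comes the alkyne C6-C7, with a methyl group on C7. Both alkyne carbons hold Au5 side-on, and that brings us to the metal. The ligands on Au5 at the start include triisopropylphosphine. The step is the closure of a five-membered ring by a neighbouring heteroatom on a gold-bound alkyne. By the drawing, C7-N1 forms, and Au5-C7 breaks. The origin of the energies and geometries is OrbMol v2 (a neural network potential). The whole is a cation with one charge, treated without a counterion.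

The forecaster saw the drawing, the kind of step, the method and a note on the starting form, but no number. The forecaster read the phosphine on Au5 as a strong, bulky donor that left the metal a good but not extreme activator of the alkyne, with the isopropyl groups adding little steric cost. The forecaster judged the attack endo, with N1 reaching the far alkyne carbon C7, where the methyl group helped carry positive charge and polarised the alkyne at the price of slight crowding, while the metal had to slide toward C6 and end as a sigma-bound vinyl gold. N1 struck the forecaster as a weak nucleophile, an aniline nitrogen with its lone pair delocalised into the ring and pulled on by the ortho ketone and the chlorine. It reasoned that this nitrogen also held a hydrogen bond to O4 that had to distort as the lone pair turned toward C7, and that the ring geometry forced an awkward approach angle, which put the barrier at a moderate value, above that of an unsubstituted aniline. The forecaster counted the unrelieved ammonium in the product as a cost, yet reasoned that a carbon-nitrogen sigma bond replaced an alkyne pi bond and that the acidic proton on N1 could hold tightly to O4, leaving the step modestly downhill. The forecaster placed the saddle point central to slightly late, given the poor nucleophile.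

OrbMol v2 was fitted to ωB97M-V/def2-TZVPD; a small network taught at that level on like steps corrected its electronic energies. The electronic energies hold no zero-point energy. The zero is the starting minimum, with gas-phase electronic energy, where nothing else is named. The calculation puts a 15.2 kcal/mol barrier in electronic energy on this step. The path was traced from one starting conformer. For the barrier in electronic energy the guess came to 17.0 kcal/mol, 1.8 kcal/mol too high. The second minimum sits 11.0 kcal/mol below the first in electronic energy. On end minus start in electronic energy the forecaster offered -7.0 kcal/mol, which is 4.0 kcal/mol too high. The thermal terms stem from the potential without the correction. The step then carries a free energy barrier of 15.7 kcal/mol at 298 K and one atmosphere (low modes after Grimme). In free energy at 298 K, the end minus the start is -7.7 kcal/mol.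

Now the geometry. At the top C7-N1 is 2.30 Å, at the finish 1.50 Å. The forecast of 2.05 Å for C7-N1 in the transition state came out 0.25 Å too short. Au5-C7 goes from 2.30 Å at the outset to 2.73 Å at the top and to 3.07 Å at the finish. The guess for Au5-C7 in the transition state, 2.70 Å, came out 0.03 Å too short. What happens on the C6 side of the metal? At the outset Au5-C6 is 2.31 Å, at the top 2.11 Å, at the finish 2.07 Å. At the outset C6-C7 is 1.23 Å, at the top 1.26 Å, at the finish 1.34 Å. At the top the angle Au5-C6-C7 comes to 105°; it is 74° at the outset and 128° at the finish. The angle P3-Au5-C6 is 175° at the top and 179° at the finish. And the contact between H1 and O4? At the outset the distance H1···O4 is 1.9 Å, at the top 2.0 Å, at the finish 2.3 Å. That contact ends looser than the tight hold the forecaster expected in the product.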